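The 4-bromophenyl member: `C[C@@H:9]1[CH:3]=[C:2](c2ccc(Br)cc2)[CH2:8][C:7]1=[O:4]>>C/[CH:9]=[CH:3]/[C:2](c1ccc(Br)cc1)=[CH2:8].[C-:7]#[O+:4]`. The trifluoromethyl member: `C[C@@H:9]1[CH:3]=[C:2](C(F)(F)F)[CH2:8][C:7]1=[O:4]>>C/[CH:9]=[CH:3]/[C:2](C(F)(F)F)=[CH2:8].[C-:7]#[O+:4]`. Taken from left to right as drawn, the one reaction is a cheletropic loss of carbon monoxide from a cyclic ketone to a diene and so is the other.

The 4-bromophenyl member and the trifluoromethyl member share one skeleton. Each has a single five-membered ring ketone on the left-hand side. In that ring C7 is the carbonyl carbon, double-bonded to O4 and joined to C9 and C8; C9 carries a methyl group, C8 is a methylene, and C3 and C2 are the two alkene carbons. The right-hand side of each holds two molecules: an open-chain diene, with C9, C3, C2 and C8 in a row, and carbon monoxide, made up of C7 and O4. The same bonds change in both. C9-C7 breaks and C8-C7 breaks, which opens the ring. C9-C3 rises to a double bond, C2-C8 rises to a double bond, and C3-C2 drops to a single bond. C7-O4 rises to a triple bond. The one group that is changed stands on C2: a 4-bromophenyl group in the 4-bromophenyl member, a trifluoromethyl group in the trifluoromethyl member. On each side it sits directly on C2, an atom whose bonds change, and on the right-hand side C2 is an inner carbon of the diene. C2 is next to C8, one end of the broken C8-C7 bond.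

Either member's reaction energy is a difference between the separate, relaxed molecules of the two sides: right-hand side less left-hand side; neither the kind of energy nor the medium changes: each number is an electronic reaction energy in the gas phase; the four numbers rest on the structures optimised at B3LYP-D3(BJ)/def2-SVP; lower means more negative or less positive, and a lower member is named only where the two differ by more than 1.0 kcal/mol. The 4-bromophenyl member's reaction energy at M06-2X/def2-TZVP amounts to 23.5 kcal/mol, the trifluoromethyl member's to 22.1 kcal/mol: a difference of 1.4 kcal/mol, and the trifluoromethyl member lies lower. For the reaction energy at ωB97M-V/def2-TZVP the calculation returns 24.7 kcal/mol for the 4-bromophenyl member and 24.2 kcal/mol for the trifluoromethyl member; with a difference of 0.5 kcal/mol no lower member is named. The difference, the trifluoromethyl member's reaction energy less the 4-bromophenyl member's, is what a formal exchange would cost or give: the trifluoromethyl member's reaction forwards together with the 4-bromophenyl member's backwards. As the level changes, the 4-bromophenyl member's reaction energy shifts by +1.2 kcal/mol, the trifluoromethyl member's by +2.1 kcal/mol; that takes the difference from -1.4 kcal/mol to -0.5 kcal/mol: a change of 0.9 kcal/mol. For 320 pairs from 264 reactions of the class, this change of level shifts a reaction energy by 1.8 kcal/mol and the difference within a pair by 0.3 kcal/mol, median sizes; in eight pairs out of ten the difference changes by at most 0.5 kcal/mol; a lower member is named at M06-2X/def2-TZVP in 173 pairs; at ωB97M-V/def2-TZVP that member stays lower in 154, gives way in none, and the call is too close in 19; this pair was itself counted. Looking ahead to the next pair of this class, no correction is applied: the difference at M06-2X/def2-TZVP is taken over at ωB97M-V/def2-TZVP, and eight times out of ten that misses by 0.5 kcal/mol or less; of the 173 ranked pairs the ranking survives in 154; single reaction energies are shifted at least twice as much, 1.8 kcal/mol against 0.3 kcal/mol in the median; what is measured is the change of level, not the error of either level. This pair: a change of 0.9 kcal/mol in the difference, outside the 0.5 kcal/mol that covers eight pairs in ten; the ranking that can be given at M06-2X/def2-TZVP, with the trifluoromethyl member lower, is too close to call at ωB97M-V/def2-TZVP.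

How often such an estimate holds was counted on some computed cases of the class; for further cases it may hold less often.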